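Bonds to track in `C[Si](C)(C)O[C@@H:5]1[CH:1]=[CH:3][CH2:6][S:9]1(=O)=O>>C[Si](C)(C)O/[CH:5]=[CH:1]\[CH:3]=[CH2:6].O=[S:9]=O`: C5-S9 and C6-S9 break, and no bond forms between atoms that start apart. What gets made is bond order along the carbon chain: C5-C1 rises to a double bond, C3-C6 rises to a double bond, and C1-C3 drops to a single bond.

Walk round the reactant, `C[Si](C)(C)O[C@@H:5]1[CH:1]=[CH:3][CH2:6][S:9]1(=O)=O`, to keep the labels straight. S9 joins C5 and C6, C5 is joined to C1, C1 is double-bonded to C3, C3 is joined to C6, and that closes a five-membered ring. S9 also holds two doubly bonded oxygens, which makes this a cyclic sulfone. C5 carries one hydrogen and the trimethylsilyloxy group, and it is the one stereocentre as drawn. C6 is a plain methylene in the ring.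

Now the products. Cut both carbon-sulfur bonds and S9 leaves with its two oxygens as `O=S=O`. What remains is the open chain of C5, C1, C3 and C6, the diene `[CH2:6]=[CH:3]/[CH:1]=[CH:5]\O[Si](C)(C)C`. As drawn, the oxygen on C5 and the C3 on C1 stand on the same side of the C5-C1 double bond. C5 is a stereocentre no longer, and C6 is now a terminal methylene. The silicon and its three methyl groups stay as they are, and so does the bond from the oxygen to C5.

So one ring opens, one small molecule goes free, and the two double bonds of the chain stand where the drawing puts them, all in the same step. How high is the saddle point of that step?

Each number in a solvent rests on single points at the gas-phase geometries, in electronic energy at B3LYP-D3(BJ)/def2-SVP, and is set against the gas phase; the barrier is counted from the minimum at the reactant end of the path; up to 0.5 kcal/mol counts as about the same. The calculation gives a barrier of 14.4 kcal/mol in the gas phase. In the conductor-like model acetonitrile lowers the barrier by 0.3 kcal/mol and toluene lowers it by 0.1 kcal/mol: both count as about the same as in the gas phase. In SMD acetonitrile lowers the barrier by 0.3 kcal/mol and toluene lowers it by 0.1 kcal/mol: both count as about the same as in the gas phase. For each solvent the two continuum models, the conductor-like one and SMD, give barriers within 0.5 kcal/mol of each other. By charge is meant the IAO charge. The labelled atoms are C5, C1, C3, C6 and S9, the atoms of the drawn ring, and at them C5-S9 and C6-S9 break, C5-C1 and C3-C6 rise to double bonds, and C1-C3 drops to a single bond. Signs aside, the labelled atoms bear 0.37 e less charge at the transition state than at the reactant end of the path. In every 100 steps computed alike whose labelled atoms bear over 0.10 e less charge, signs aside, at the transition state, acetonitrile in the conductor-like model lowers the barrier in 31, raises it in 33 and leaves it about the same in 36: this step belongs to the 36 with about the same barrier; in SMD acetonitrile leaves this step's barrier about the same. On the same geometries the more reliable ωB97M-V/def2-TZVP gives this step a gas-phase barrier of 28.4 kcal/mol.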